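`O=c1o[cH:7][c:6](-c2ccccc2)[cH:4][cH:5]1.Cl[C:2]#[CH:8]`

In the ring `O=c1[cH:5][cH:4][c:6](-c2ccccc2)[cH:7]o1`, shared by all seven members, C5 stands next to the lactone carbonyl carbon and C7 next to the ring oxygen. C6 bears the phenyl group, while C4, C5 and C7 each carry a hydrogen. This ring has six atoms, one of them oxygen. On the alkyne, C8 carries a hydrogen and C2 carries the group that varies.

What happens to these atoms? Drawn for the chloro member, the reaction is `O=c1o[cH:7][c:6](-c2ccccc2)[cH:4][cH:5]1.Cl[C:2]#[CH:8]>>O=C1O[C@H:7]2[C:6](c3ccccc3)=[CH:4][C@@H:5]1[C:2](Cl)=[CH:8]2`. Two bonds form, C5-C2 and C7-C8. The triple bond C2-C8 is a double bond in the product, and C4-C6 is a double bond there as well. The ring oxygen and the carbonyl group remain as a lactone bridge between C5 and C7.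

What differs from member to member? Only the group on C2, an alkyne carbon that takes one of the new bonds. The atom joined to C2 sorts the members. Carbon makes the link in the methyl, difluoromethyl, trifluoromethyl and hydroxymethyl members, and these four differ in what that carbon bears: hydrogens, fluorines or a hydroxyl group. In the other three a heteroatom sits on C2: chlorine in the chloro member, oxygen in the methoxy member `C#COC` and sulfur in the methylthio member `C#CSC`.

What would one foresee from these structures alone? The forecaster pictured a Diels-Alder reaction, with the ring as diene and the alkyne as dienophile. The forecaster reasoned, mistakenly, that the lactone carbonyl would make the ring poor in electrons at C5 and would leave C7 as its main donor site; in fact the carbonyl and the ring oxygen make C7 the electrophilic end of the diene and C5 the nucleophilic one. From that mistaken premise it reasoned that the terminal carbon of an electron-poor alkyne would pair best with C7. Groups that pull electrons from the alkyne should therefore bring the barrier down. Donors should push it up, since for them, on the same mistaken premise, this pairing would be the mismatched one. The trifluoromethyl member was thought to have the lowest barrier, with the difluoromethyl member expected next. The forecaster expected the chloro member to come third, since its group should withdraw electrons yet give some back. The hydroxymethyl group would be close to neutral, and the methyl group would be slightly donating, with the methyl member expected just above the hydroxymethyl member. The forecaster judged that the methylthio and methoxy groups would be genuine donors with the highest barriers of all. The methoxy member should stand at the very top, with the methylthio member expected just below it.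

How high are the barriers? Unless something else is named, an energy here is an electronic energy at ωB97M-V/def2-TZVP on geometries from B3LYP-D3(BJ)/def2-SVP in the gas phase, and a barrier is counted from the separated molecules. The blind forecast that the barriers would rise in the order the trifluoromethyl member, the difluoromethyl member, the chloro member, the hydroxymethyl member, the methyl member, the methylthio member and the methoxy member does not hold: in rising order of the barrier in electronic energy above the separated molecules at ωB97M-V/def2-TZVP//B3LYP-D3(BJ)/def2-SVP in the gas phase: the difluoromethyl member, 18.2 kcal/mol; the hydroxymethyl member, 19.4 kcal/mol, and the trifluoromethyl member, 19.4 kcal/mol, about the same; the methoxy member, 20.6 kcal/mol; the methyl member, 22.0 kcal/mol, and the methylthio member, 22.3 kcal/mol, and the chloro member, 22.4 kcal/mol, about the same. That spread amounts to a range of 4.2 kcal/mol between the lowest and the highest value of the barrier in electronic energy above the separated molecules at ωB97M-V/def2-TZVP//B3LYP-D3(BJ)/def2-SVP in the gas phase in the series.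

Now the reaction energies of the seven members. In the calculation, in rising order of the reaction energy in electronic energy between the separate, relaxed molecules of the two sides at ωB97M-V/def2-TZVP//B3LYP-D3(BJ)/def2-SVP in the gas phase: the methoxy member, -52.4 kcal/mol; the trifluoromethyl member, -47.9 kcal/mol, and the chloro member, -47.5 kcal/mol, about the same; the difluoromethyl member, -46.2 kcal/mol; the methylthio member, -43.4 kcal/mol, and the hydroxymethyl member, -43.3 kcal/mol, about the same; the methyl member, -40.5 kcal/mol. Does the reaction energy go along with the barrier here? Among the seven members, in nine of the fifteen pairs that differ in both, the lower barrier in electronic energy above the separated molecules at ωB97M-V/def2-TZVP//B3LYP-D3(BJ)/def2-SVP in the gas phase goes with the lower reaction energy between the separate, relaxed molecules of the two sides, in the other six with the higher: the two do not go one way together; in two further pairs the barrier differs though the reaction energy does not.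

Next come the bonds at the transition state. By bond order is meant the Wiberg bond order in the IAO basis, at B3LYP-D3(BJ)/def2-SVP. How far have the two forming bonds come there? In the optimised structures, the transition state is early in all seven members. For the bond at C2, in rising order of the share of its change in bond order that C5-C2 has made at the transition state: the methylthio member, 9%; the methoxy member, 25%, and the methyl member, 25%, and the chloro member, 26%, and the hydroxymethyl member, 26%, and the difluoromethyl member, 27%, and the trifluoromethyl member, 28%, about the same. On the bond at C8, C7-C8 has made 52% of its change in bond order at the transition state of the methylthio member, and C7-C8 has made 43% of its change in bond order at the transition state of the methyl member. Counting both bonds, the two forming bonds have made 30% of their change in bond order on average at the transition state of the methylthio member. How evenly do the two bonds change? One figure for this is the synchronicity, and the calculation arrives at a synchronicity of 0.29 at the transition state of the methylthio member, a synchronicity of 0.74 at the transition state of the methyl member and a synchronicity of 0.89 at the transition state of the trifluoromethyl member.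

What do the distances look like? Among the groups joined to C2 through carbon, the saddle points have lengths of 2.32 Å for C5-C2 and 2.19 Å for C7-C8 at the transition state of the trifluoromethyl member, lengths of 2.34 Å for C5-C2 and 2.15 Å for C7-C8 at the transition state of the difluoromethyl member and lengths of 2.39 Å for C5-C2 and 2.09 Å for C7-C8 at the transition state of the hydroxymethyl member. Next stands lengths of 2.44 Å for C5-C2 and 2.05 Å for C7-C8 at the transition state of the methyl member, and at the transition state of the methyl member, C5-C2 is less advanced than C7-C8. With chlorine or oxygen on C2, the structures have lengths of 2.38 Å for C5-C2 and 2.16 Å for C7-C8 at the transition state of the chloro member and lengths of 2.37 Å for C5-C2 and 2.16 Å for C7-C8 at the transition state of the methoxy member. Sulfur on C2 brings lengths of 3.24 Å for C5-C2 and 1.87 Å for C7-C8 at the transition state of the methylthio member, and at the transition state of the methylthio member, C7-C8 is further along than C5-C2.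

Does the distance C7-C8 go along with the barrier? Among the seven members, in nine of the twelve pairs that differ in both, the lower barrier in electronic energy above the separated molecules at ωB97M-V/def2-TZVP//B3LYP-D3(BJ)/def2-SVP in the gas phase goes with the longer C7-C8 distance at the transition state, in the other three with the shorter; in five further pairs the barrier differs though that distance does not. And the distance C5-C2? Among the seven members, in every pair that differs in both, the lower barrier in electronic energy above the separated molecules at ωB97M-V/def2-TZVP//B3LYP-D3(BJ)/def2-SVP in the gas phase goes with the shorter C5-C2 distance at the transition state; in five further pairs the barrier differs though that distance does not.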